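The dimethylcarbamoyl member: `CN(C)C(=O)[N-:2]/[N+:7](C)=[N:1]/C.Br[C:3]#[CH:9]>>CN(C)C(=O)[N:2]1[N:7](C)[N:1](C)[C:3](Br)=[CH:9]1`. The trifluoroacetyl member: `C/[N:1]=[N+:7](\C)[N-:2]C(=O)C(F)(F)F.Br[C:3]#[CH:9]>>C[N:1]1[N:7](C)[N:2](C(=O)C(F)(F)F)[CH:9]=[C:3]1Br`.

One class holds both reactions shown: taken from left to right as drawn, either one is a 1,3-dipolar cycloaddition of an azimine to an alkyne.

The single change between the two structures lies on N2: the dimethylcarbamoyl member carries a dimethylcarbamoyl group there, the trifluoroacetyl member a trifluoroacetyl group. The left-hand side of each reaction holds two separate molecules: an open-chain azimine with the nitrogen chain N1, N7, N2, and bromoacetylene, whose C3 bears the bromine and whose C9 bears the hydrogen. The azimine has a double bond between N1 and N7, a formal positive charge on N7 and a formal negative charge on N2. The right-hand side holds one neutral molecule, a five-membered ring of N1, N7, N2, C9 and C3. Two bonds form in each member: N1-C3 and N2-C9. N1-N7 drops to a single bond. C3-C9, triple on the left, is double on the right. No bond breaks, and the two formal charges are gone. The changed group stands on N2 on both sides, directly on an atom whose bonds change. It is attached through its carbonyl carbon, and the part that differs, dimethylamino in one member and trifluoromethyl in the other, sits one atom further off.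

Both reaction energies are defined alike: the difference between the separate, relaxed molecules of the two sides, with the left-hand side subtracted; in the solvent model no structure is relaxed again: reactants and products stand as optimised in the gas phase; only the medium changes; the reaction energies stay electronic and at B3LYP-D3(BJ)/def2-SVP; a difference of 1.0 kcal/mol or less is too close to call; above that, the lower reaction energy is the more negative or less positive one.

In the gas phase, -63.1 kcal/mol is computed as the reaction energy of the dimethylcarbamoyl member, -69.0 kcal/mol as that of the trifluoroacetyl member; the difference comes to 5.9 kcal/mol, and the lower value belongs to the trifluoroacetyl member.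

The reaction energies in a conductor-like polarizable continuum model of acetonitrile are -58.4 kcal/mol (the dimethylcarbamoyl member) and -60.0 kcal/mol (the trifluoroacetyl member); the trifluoroacetyl member's reaction energy is the lower of the two, by 1.6 kcal/mol.

On paper, the trifluoroacetyl member's reaction forwards and the dimethylcarbamoyl member's backwards add up to an exchange, whose energy is the trifluoroacetyl member's reaction energy less the dimethylcarbamoyl member's.

From the gas phase to the conductor-like model of acetonitrile, +4.7 kcal/mol is the shift of the dimethylcarbamoyl member's reaction energy and +9.0 kcal/mol that of the trifluoroacetyl member's; that takes the difference from -5.9 kcal/mol to -1.6 kcal/mol: a change of 4.3 kcal/mol.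

For 570 pairs from 377 reactions of the class, the median sizes are 6.7 kcal/mol for the shift of a reaction energy and 1.4 kcal/mol for the change of a difference; in eight pairs out of ten the change stays at 3.1 kcal/mol or less; ranking is possible in the gas phase for 447 pairs: in the conductor-like model of acetonitrile the ranking comes out the same in 399, opposite in 4, too close to call in 44; that count includes this pair.

Looking ahead to the next pair of this class, no correction is applied: the difference in the gas phase is taken over in the conductor-like model of acetonitrile, and eight times out of ten that misses by 3.1 kcal/mol or less; the lower member stays the lower in 399 of 447 pairs that can be ranked; one reaction energy alone shifts by 6.7 kcal/mol in the median, at least double the 1.4 kcal/mol of a difference; agreement between the two settings is counted; the accuracy of the continuum model is a separate matter.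

This pair's own difference changes by 4.3 kcal/mol between the two settings, outside the rule's 3.1 kcal/mol; and the trifluoroacetyl member keeps the lower reaction energy from the gas phase to the conductor-like model of acetonitrile.

How often such an estimate holds was counted on some computed cases of the class; for further cases it may hold less often.

On the same geometries the more reliable ωB97M-V/def2-TZVP gives gas-phase reaction energies of -63.5 kcal/mol for the dimethylcarbamoyl member and -66.3 kcal/mol for the trifluoroacetyl member. In acetonitrile, by the same solvent shifts as above, they become -58.8 kcal/mol for the dimethylcarbamoyl member and -57.3 kcal/mol for the trifluoroacetyl member, so there the dimethylcarbamoyl member has the lower reaction energy, the reverse of the order found above.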